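`COc1ccc([N+:7]([BH3-:4])=[CH2:9])cc1>>COc1ccc([N:7]([BH2:4])[CH3:9])cc1`

`Clc1cccc([N+:7]([BH3-:4])=[CH2:9])c1>>Clc1cccc([N:7]([BH2:4])[CH3:9])c1`

Read from left to right, both reactions drawn here are of one class: each is a hydride shift from boron to carbon in the Lewis adduct of a borane and an imine.

Same in the 4-methoxyphenyl member and the 3-chlorophenyl member: the reacting core, B4, H4, N7 and C9, with identical connections. Each reactant has N7 at its centre, formally positive and bonded to three partners: the boron B4, the methylene carbon C9 through a double bond, and a substituted benzene ring. B4 is formally negative and carries three hydrogens, one of them H4.

The drawn change, for both: H4-C9 forms and B4-H4 breaks. In the same step C9-N7 drops to a single bond. B4 stays attached to N7.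

The one group that changes is the aryl group on N7. It is bonded directly to a reacting atom, the one that keeps B4 and has its link to C9 reduced. In the 4-methoxyphenyl member, a methoxy group stands on the ring carbon para to the carbon bonded to N7. In the 3-chlorophenyl member, a chlorine stands on a ring carbon meta to that carbon. Either way the substituent is out on the ring, away from the reacting atoms.

Each product is neutral: N7 carries its aryl ring, a methyl group made up of C9 with the former H4 and its own two hydrogens, and B4 with two hydrogens left.

The zero of both barriers is the reactant at its lowest located minimum; every barrier below is computed at B3LYP-D3(BJ)/def2-SVP in the gas phase; both kinds of energy rest on the geometries computed at B3LYP-D3(BJ)/def2-SVP, and the harmonic frequencies are computed there too; which barrier is the lower is said only for gaps over 1.0 kcal/mol; 298.15 K and 1 atm, ideal gas, are the conditions of the free energies.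

The 4-methoxyphenyl member's barrier stands at 28.0 kcal/mol and the 3-chlorophenyl member's at 26.2 kcal/mol in electronic energy; the gap is 1.8 kcal/mol, and the lower barrier is the 3-chlorophenyl member's.

The 4-methoxyphenyl member comes to a barrier of 26.5 kcal/mol in free energy, the 3-chlorophenyl member to one of 25.0 kcal/mol, a gap of 1.5 kcal/mol with the 3-chlorophenyl member as the lower.

From electronic energy to free energy the 4-methoxyphenyl member's barrier moves by -1.5 kcal/mol and the 3-chlorophenyl member's by -1.2 kcal/mol; taken as the 3-chlorophenyl member's barrier less the 4-methoxyphenyl member's, the gap is -1.8 kcal/mol in electronic energy and -1.5 kcal/mol in free energy, a move of 0.3 kcal/mol.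

For the 130 pairs counted in this class, which 95 reactions make up, the median size of a barrier's move is 0.8 kcal/mol, that of a gap's move 0.6 kcal/mol; 1.3 kcal/mol or less is the move of eight gaps in ten; among the 83 pairs with a called gap in electronic energy the order is the same in free energy for 74, the other way round for none and too close to call for 9; the count takes in this pair too.

For a further pair of this class, carry the gap over from electronic energy to free energy unchanged and allow 1.3 kcal/mol, which covers eight cases of ten; a single barrier moves further, though by less than twice as much: 0.8 kcal/mol in the median against 0.6 kcal/mol; these numbers leave aside how near the harmonic treatment comes to the truth.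

With 0.3 kcal/mol, the move of this pair's gap lies within the allowance of 1.3 kcal/mol; the pair's order holds: the 3-chlorophenyl member has the lower barrier in electronic energy and in free energy.

How often such an estimate holds was counted on some computed cases of the class; for further cases it may hold less often.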